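The case is a substituted cyclobutane, `CC1(O)C[CH:8](N)[CH:3]1[OH:7]`, which opens to the acyclic aldehyde `CC(O)(C[CH2:8]N)[CH:3]=[O:7]`. What the drawn structures show can be set down at once. C3 and C8 are neighbours in the four-membered ring. C3 carries the hydroxyl group whose oxygen is O7 and whose hydrogen is H7; its other ring neighbour is the quaternary carbon that bears a methyl group and a second hydroxyl group. C8 carries the amino group and is joined on its other side to the ring methylene. In the product the ring is gone, C8 has become a methylene group next to nitrogen, and C3 is the carbon of an aldehyde.

Four bonds are therefore involved. The ring bond C8-C3 breaks. The hydroxyl bond O7-H7 breaks. The bond C8-H7 forms, so that the hydrogen passes from oxygen to the carbon that leaves C3. The bond C3-O7 rises to a double bond. The reacting atoms H7, O7, C3 and C8 close a ring of four atoms at the transition state.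

The structures leave several things open. How high is the barrier for a hydrogen shift across so small a ring? Where on the path does the transition state lie? How far has each of the three bonds come at that point? Does the path pass through one stage or through several?

Two conventions are needed for the walk along the path: the bond orders are of Wiberg's kind, in the IAO basis and the charges are IAO charges, and what follows is electronic energy at B3LYP-D3(BJ)/def2-SVP in the gas phase wherever nothing else is named, with each barrier counted from the minimum at the reactant end of the path.

The place to look near the reactant end is the ring bond and the position of H7 between its two partners: 2% into the stretch of the path in which the bonds change, the electronic energy at B3LYP-D3(BJ)/def2-SVP in the gas phase stands at 26.8 kcal/mol above the minimum at the reactant end of the path; C8-H7 is 2.23 Å long (bond order 0.00), O7-H7 is 0.97 Å long (0.83), C8-C3 is 1.87 Å long (0.84).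

The next matter is the top of the profile. The calculation gives a barrier of 72.5 kcal/mol in electronic energy above the minimum at the reactant end of the path at B3LYP-D3(BJ)/def2-SVP in the gas phase, and beside it a barrier of 76.3 kcal/mol in electronic energy above the minimum at the reactant end of the path at ωB97M-V/def2-TZVP//B3LYP-D3(BJ)/def2-SVP in the gas phase. As to its location, the transition state lies at 34% of the stretch of the path in which the bonds change, and judged by how far the bond changes have come, the transition state is central. The atoms there are of interest chiefly for the hydrogen in flight: 34% into the stretch of the path in which the bonds change, the electronic energy at B3LYP-D3(BJ)/def2-SVP in the gas phase stands at 72.5 kcal/mol above the minimum at the reactant end of the path; C8-H7 is 1.58 Å long (bond order 0.17), O7-H7 is 1.33 Å long (0.25), C8-C3 is 1.95 Å long (0.44).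

On the relative progress of the bonds the calculation settles two comparisons. At the transition state, C8-H7 is less advanced than O7-H7. Likewise, C8-C3 is further along than C8-H7 at the transition state. Each bond also has its own mark along the path: O7-H7 is half changed at 27% of the stretch of the path in which the bonds change, C8-C3 is half changed at 32% of that stretch, and C8-H7 is half changed at 50% of that stretch. As to the overall form of the profile, the path has a single stage.

What remains is the product side, where the points of interest are the separation of C8 from C3 and the state of the carbon-hydrogen bond at C8: 78% into the stretch of the path in which the bonds change, the electronic energy at B3LYP-D3(BJ)/def2-SVP in the gas phase stands at 29.1 kcal/mol above the minimum at the reactant end of the path; C8-H7 is 1.09 Å long (bond order 0.75), O7-H7 is 1.87 Å long (0.00), C8-C3 is 2.18 Å long (0.08).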